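The forecaster thought of a reluctant dipole on seeing `[N-:3]=[N+:9]=[O:5].C1C[CH:7]=[C:1](C2OCCO2)C1>>C1C[C@@H:7]2[O:5][N:9]=[N:3][C@:1]2(C2OCCO2)C1`. On the left, N3, N9 and O5 form a chain of three atoms, with a negative charge drawn on N3 and a positive one on N9. Beside it stands a five-membered carbon ring whose double bond joins C7 and C1, and C1 also bears a second ring of five atoms that holds two oxygens. On the right, O5 is bonded to C7 and N3 to C1, so a new ring of five atoms closes through C1, C7, O5, N9 and N3. Two bonds form, O5-C7 and N3-C1, while C7-C1 and O5-N9 each drop to a single bond.

The step drawn here, read from left to right, is a 1,3-dipolar cycloaddition of nitrous oxide to an alkene.

Partner A is `[N-:3]=[N+:9]=[O:5]`, which bears N3, O5 and N9, and partner B is `[CH:7]1=[C:1](C2OCCO2)CCC1`, which bears C1 and C7.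

What has to be known about such a step? Three things: what the climb costs, how long the two new bonds are at the saddle point, and where along the path that saddle point lies. The forecaster reasoned that partner A was very stable. It argued that the frontier orbitals of partner A sat far from those of a simple alkene, and it thought that bending the chain out of linearity would cost a great deal. Partner B was thought to offer only slight relief on pyramidalizing C1 and C7. The forecaster judged that the acetal group on C1 neither conjugated with the double bond nor helped the electron flow. The forecaster concluded that the barrier would have to carry all of these costs. The two new bonds were expected to differ. The forecaster reasoned that N3 carried the excess electron density and the larger orbital coefficient, probably a mistake, since in nitrous oxide the oxygen is the more electron-rich end and has the larger HOMO coefficient, and from its premise it concluded that N3-C1 should be the more advanced bond. O5 should reach C7 from farther away. The forecaster pictured both bonds as still long and the chain as only partly bent, and it inferred that the transition state would stand in the central region of the path.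

Now the calculation, one question at a time. Is there a true saddle point to speak of? The calculation locates a structure with a single imaginary frequency of 433i cm-1. And how many stages does the path have? Along the path the bonds change in one stage.

How high is the climb? A figure means little until its terms are fixed: unless something else is named, an energy here is an electronic energy at ωB97M-V/def2-TZVP on geometries from B3LYP-D3(BJ)/def2-SVP in the gas phase and a barrier is counted from the separated molecules. The calculation starts from a barrier that comes to 20.2 kcal/mol above the separated molecules, in electronic energy at B3LYP-D3(BJ)/def2-SVP in the gas phase. How is that figure built up from the two molecules? The 33.2 kcal/mol of electronic energy to distort partner A, the 8.9 kcal/mol of electronic energy to distort partner B and the electronic interaction energy of -21.9 kcal/mol between them add up to the barrier of 20.2 kcal/mol in electronic energy above the separated molecules at B3LYP-D3(BJ)/def2-SVP in the gas phase. Set side by side, the electronic distortion energy of partner B at B3LYP-D3(BJ)/def2-SVP in the gas phase, 8.9 kcal/mol, is smaller than that of partner A, 33.2 kcal/mol. Which height is the one to carry forward? The answer is a barrier that comes to 26.0 kcal/mol above the separated molecules, in electronic energy at ωB97M-V/def2-TZVP//B3LYP-D3(BJ)/def2-SVP in the gas phase. The blind forecast of 30.0 kcal/mol for the barrier in electronic energy above the separated molecules at ωB97M-V/def2-TZVP//B3LYP-D3(BJ)/def2-SVP in the gas phase came out 4.0 kcal/mol too high.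

Does the closed ring repay the climb? Between the two ends of the step lies a reaction energy that comes to -18.3 kcal/mol between the separate, relaxed molecules of the two sides, in electronic energy at ωB97M-V/def2-TZVP//B3LYP-D3(BJ)/def2-SVP in the gas phase.

Next, the distances at the saddle point, taken one bond at a time. The optimised structure has N3-C1 measuring 2.04 Å at the transition state. The forecast of 2.10 Å for N3-C1 came out 0.06 Å too long, which counts as a hit. On the oxygen side there is O5-C7 measuring 2.12 Å. The forecast of 2.30 Å for O5-C7 came out 0.18 Å too long. What are these distances to be held against? The closed ring has N3-C1 measuring 1.48 Å at the product end of the path and O5-C7 measuring 1.44 Å.

How much bond stands at those distances? A definition comes before the answer: by bond order is meant the Wiberg bond order in the IAO basis, by charge the IAO charge, at B3LYP-D3(BJ)/def2-SVP. The bond order of O5-C7 at the transition state, 0.31, is smaller than that of N3-C1, 0.40. And the bonds already present in the two molecules? The saddle point has a bond order of 1.39 for O5-N9 at the transition state, a bond order of 1.44 for C7-C1 and a bond order of 2.09 for N3-N9.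

Do both new bonds take part in the motion across the saddle? O5-C7 makes up 45% of the stretching of the two forming bonds in the imaginary mode, and N3-C1 makes up 55% of the stretching of the two forming bonds in the imaginary mode. For the pair as a whole, the calculation assigns a synchronicity of 0.90 at the transition state.

Where on the path, then, does the saddle point lie? O5-C7 has covered 34% of the way to its product bond order at the transition state, and N3-C1 has covered 41% of the way to its product bond order. On average the two forming bonds stand at 38% of their change in bond order. The blind forecast that the transition state would be central does not hold: the transition state is early.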